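`C[C:1]1=[CH:2][N:9](C)[C:8](=[O:7])[C:4]1=O`

We have a five-membered ring on the board, with two neighbouring carbonyl groups. C8 carries O7 and is bonded to N9, which bears a methyl group. C4 holds the other carbonyl oxygen and is bonded to C1, which bears a methyl group as well. C2 carries one hydrogen and links C1 to N9.

Here is the step: `C[C:1]1=[CH:2][N:9](C)[C:8](=[O:7])[C:4]1=O>>C[C:1](/[CH:2]=[N:9]/C)=[C:4]=O.[C-:8]#[O+:7]`. The step drawn here, read from left to right, is a loss of carbon monoxide from a pyrrole-2,3-dione to an imidoylketene.

Reading the two sides against each other, we see N9-C8 and C8-C4 break, and C8 leaves the ring with O7. N9-C2 rises to a double bond, C4-C1 rises to a double bond, C8-O7 rises to a triple bond, and C1-C2 drops to a single bond. Now the questions for the board. How high is the saddle point on this path? From where do we count it? Does the number move when we keep the geometries and change the level? And what happens when we put a continuum around the molecule?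

For the numbers, unless something else is named, barriers are counted from the reactant at its lowest located minimum and given in electronic energy, in the gas phase, at ωB97M-V/def2-TZVP//B3LYP-D3(BJ)/def2-SVP. The calculation gives a barrier of 45.3 kcal/mol at ωB97M-V/def2-TZVP//B3LYP-D3(BJ)/def2-SVP in the gas phase, in electronic energy, above the reactant at its lowest located minimum.

The step starts from one molecule. The minimum at the reactant end of the path is a starting point of its own. Counting from that minimum, we write a barrier of 45.3 kcal/mol at ωB97M-V/def2-TZVP//B3LYP-D3(BJ)/def2-SVP in the gas phase, in electronic energy, above the minimum at the reactant end of the path.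

Next we keep the geometries fixed and change the level. One set of structures, the saddle point and the minima on both sides as optimised at B3LYP-D3(BJ)/def2-SVP, gives a barrier in electronic energy above the reactant at its lowest located minimum in the gas phase of 46.6 kcal/mol at B3LYP-D3(BJ)/def2-SVP, 45.0 kcal/mol at M06-2X/def2-TZVP, 54.4 kcal/mol at PBE0-D3(BJ)/def2-SVP and 45.3 kcal/mol at ωB97M-V/def2-TZVP. Now we set two of these beside the level of the geometries. From B3LYP-D3(BJ)/def2-SVP to M06-2X/def2-TZVP//B3LYP-D3(BJ)/def2-SVP the barrier, counted from the reactant at its lowest located minimum, falls by 1.6 kcal/mol; both barriers are in electronic energy in the gas phase. In the same way, from B3LYP-D3(BJ)/def2-SVP to PBE0-D3(BJ)/def2-SVP//B3LYP-D3(BJ)/def2-SVP the barrier, counted from the reactant at its lowest located minimum, rises by 7.8 kcal/mol; both barriers are in electronic energy in the gas phase.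

Last, we put the continuum around the molecule, with two models for each of two solvents. Going from the gas phase to a conductor-like polarizable continuum model of toluene at B3LYP-D3(BJ)/def2-SVP, in electronic energy, raises the barrier, counted from the reactant at its lowest located minimum, by 2.8 kcal/mol. With the second model, going from the gas phase to the SMD (solvation model based on density) continuum model of toluene at B3LYP-D3(BJ)/def2-SVP, in electronic energy, raises the barrier, counted from the reactant at its lowest located minimum, by 4.3 kcal/mol. Now the other solvent. Going from the gas phase to a conductor-like polarizable continuum model of acetonitrile at B3LYP-D3(BJ)/def2-SVP, in electronic energy, raises the barrier, counted from the reactant at its lowest located minimum, by 5.3 kcal/mol. With its second model, going from the gas phase to the SMD (solvation model based on density) continuum model of acetonitrile at B3LYP-D3(BJ)/def2-SVP, in electronic energy, raises the barrier, counted from the reactant at its lowest located minimum, by 6.7 kcal/mol.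

Where does the step lead? At the end of the path stand `C/N=C/C(C)=C=O` and `[C-]#[O+]`. The step has a 37.5 kcal/mol reaction energy at B3LYP-D3(BJ)/def2-SVP in the gas phase, in electronic energy, between the minima at the two ends of the path. The path shows a 29.4 kcal/mol reaction energy at ωB97M-V/def2-TZVP//B3LYP-D3(BJ)/def2-SVP in the gas phase, in electronic energy, between the minima at the two ends of the path.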